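Bonds to sort out in `C[C:6]1=[C:3](c2cccc(Cl)c2)[C@H:8]2CC[C@@H:9]1[C:7]2=[O:2]>>C[C:6]1=[CH:9]CC[CH:8]=[C:3]1c1cccc(Cl)c1.[C-:7]#[O+:2]`: C8-C7 and C9-C7 break, and no two atoms that are apart on the left are bonded to each other on the right. The step drawn here, read from left to right, is a cheletropic loss of carbon monoxide from a cyclic ketone to a diene.

Left side: one bicyclic ketone. C7 is the carbonyl carbon, double-bonded to O2, and it forms a one-atom bridge between the bridgeheads C8 and C9. Each bridgehead carries one hydrogen and is a stereocentre as drawn. One of the two-carbon bridges between them is a pair of methylene carbons. The other is the double bond between C3 and C6, with C3 joined to C8 and C6 joined to C9. C3 bears a meta-chlorophenyl group and C6 bears a methyl group.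

Right side: two separate molecules. One is carbon monoxide, made up of C7 and O2 and drawn with a triple bond, a negative formal charge on C7 and a positive formal charge on O2. C7-O2 is drawn double on the left and triple on the right. The other molecule is the diene, a six-membered carbon ring whose atoms are C3, C6, C9, C8 and the two methylene carbons. In this ring, C8-C3 rises to a double bond and C6-C9 rises to a double bond, while C3-C6 drops to a single bond. C8 and C9 are no longer stereocentres in the diene, and each is now an alkene carbon. The chlorophenyl-bearing C3 and the methyl-bearing C6 are the two ends of the single bond between the diene's two double bonds.

The two reaction energies told here are taken between the separate, relaxed molecules of the two sides, as the product side's energy less the reactant side's; the level is B3LYP-D3(BJ)/def2-SVP in the gas phase, for geometries and harmonic frequencies too; in this class one molecule becomes two. The electronic reaction energy of this step, 14.0 kcal/mol, becomes 9.9 kcal/mol with zero-point energy: the correction amounts to -4.1 kcal/mol. Splitting one molecule into two turns some vibrations into free motion; each vibration holds zero-point energy even at absolute zero, and the product side carries less of that energy. Leaving the class aside and counting all 8,144 computed steps in which one molecule becomes two, none larger than 24 non-hydrogen atoms, the corrections centre on a median of -3.8 kcal/mol, with four in five between -5.0 kcal/mol and -2.4 kcal/mol; where no class is known, take 3.8 kcal/mol off the electronic reaction energy and keep a margin of 1.4 kcal/mol. For the 454 steps counted in this class alone the correction has a median of -4.1 kcal/mol and spans -4.3 kcal/mol to -3.8 kcal/mol in four cases of five; this step lies inside that range. To estimate the reaction energy with zero-point energy of a further step of this class, take 4.1 kcal/mol off its electronic reaction energy and allow 0.3 kcal/mol (how far that range reaches from its median); such a margin covers the correction alone and says nothing of how accurate either reaction energy is. On this step, by the count of molecules alone, 14.0 kcal/mol less 3.8 kcal/mol gives 10.2 kcal/mol, 0.3 kcal/mol from the computed 9.9 kcal/mol: inside the count's margin of 1.4 kcal/mol. The class's rule on this step: 14.0 kcal/mol less 4.1 kcal/mol gives 9.9 kcal/mol, which is the computed value to the tenth; of the two the class's rule lands nearer.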